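`O=c1o[cH:6][cH:3][cH:2][c:1]1C(F)(F)F.c1csc([C:5]#[CH:9])c1>>O=C1O[C@H:6]2[CH:3]=[CH:2][C@:1]1(C(F)(F)F)[C:5](c1cccs1)=[CH:9]2`

`O=c1o[cH:6][cH:3][cH:2][c:1]1C(F)(F)F.[CH:5]#[CH:9]>>O=C1O[C@H:6]2[CH:3]=[CH:2][C@:1]1(C(F)(F)F)[CH:5]=[CH:9]2`

Each of the two reactions drawn here, read from left to right, is a Diels-Alder reaction of a 2-pyrone with an alkyne.

Both reactions start from the same pyrone, `O=c1o[cH:6][cH:3][cH:2][c:1]1C(F)(F)F`, a six-membered ring of five carbons and one oxygen, with a carbonyl carbon beside that oxygen. The diene runs through C1, C2, C3 and C6. Its end C1 is attached to the carbonyl carbon and bears the trifluoromethyl group, and its other end C6 is attached to the ring oxygen. The partner in each case is an alkyne with its triple bond between C5 and C9: `C#Cc1cccs1` in the 2-thienyl member and `C#C` in the hydrogen member.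

The bond changes are the same in both. Two new bonds form, C1-C5 and C6-C9, and no bond breaks as drawn. In the same step C2-C3 rises to a double bond, C1-C2 and C3-C6 each drop to a single bond, and C5-C9 goes from a triple to a double bond.

The one group changed sits on C5, an atom that gains a bond. The 2-thienyl member has a five-membered sulfur ring there, joined through the carbon next to sulfur, and the hydrogen member has a plain hydrogen. C9 carries a hydrogen in both.

The products are `O=C1O[C@H:6]2[CH:3]=[CH:2][C@:1]1(C(F)(F)F)[C:5](c1cccs1)=[CH:9]2` and `O=C1O[C@H:6]2[CH:3]=[CH:2][C@:1]1(C(F)(F)F)[CH:5]=[CH:9]2`. Each is a bridged bicycle: a new six-membered carbon ring of C1, C2, C3, C6, C9 and C5, spanned between C1 and C6 by the carbonyl carbon and the ring oxygen.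

The barriers are told at B3LYP-D3(BJ)/def2-SVP, in the gas phase, all of them; no lower barrier is named where the two lie within 1.0 kcal/mol; each structure is optimised at B3LYP-D3(BJ)/def2-SVP, and the harmonic frequencies are computed on it at the same level; a barrier means, for both members, the height above the separated molecules; 298.15 K and 1 atm, ideal gas, are the conditions of the free energies; from two separated molecules a barrier in free energy also counts the free motion that is lost when the two move as one at the saddle point, which the electronic energy leaves out.

The barriers in electronic energy are 14.1 kcal/mol for the 2-thienyl member and 17.9 kcal/mol for the hydrogen member: the 2-thienyl member has the lower one, by 3.8 kcal/mol.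

The 2-thienyl member comes to a barrier of 27.6 kcal/mol in free energy, the hydrogen member to one of 29.7 kcal/mol, a gap of 2.1 kcal/mol with the 2-thienyl member as the lower.

From electronic energy to free energy the 2-thienyl member's barrier moves by +13.5 kcal/mol and the hydrogen member's by +11.8 kcal/mol; the hydrogen member's barrier less the 2-thienyl member's makes a gap of +3.8 kcal/mol before the change and of +2.1 kcal/mol after, a move of 1.7 kcal/mol.

For the 533 pairs counted in this class, which 315 reactions make up, a gap moves by 0.6 kcal/mol in the median where a barrier moves by 13.3 kcal/mol (sizes alone), and by 1.9 kcal/mol or less in eight pairs of ten; of the 344 pairs whose gap is called in electronic energy, the order is kept in free energy by 265, turned round by 4 and too close to call for 75; this pair is among those counted.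

For a further pair of this class, the estimate of the gap in free energy is the gap in electronic energy, to within 1.9 kcal/mol in eight cases of ten; a single barrier is another matter: its median move, 13.3 kcal/mol, is at least twice the gap's, 0.6 kcal/mol; these numbers leave aside how near the harmonic treatment comes to the truth.

Worked on this pair: a move of 1.7 kcal/mol, within the 1.9 kcal/mol that eight of ten keep; the pair's order holds: the 2-thienyl member has the lower barrier in electronic energy and in free energy.

How often such an estimate holds was counted on some computed cases of the class; for further cases it may hold less often.

On the same geometries the more reliable ωB97M-V/def2-TZVP gives electronic barriers of 24.0 kcal/mol for the 2-thienyl member and 22.2 kcal/mol for the hydrogen member. By those values the hydrogen member has the lower barrier, the reverse of the order found above. In free energy, by the same corrections as above, they become 37.5 kcal/mol for the 2-thienyl member and 34.0 kcal/mol for the hydrogen member, so there the hydrogen member has the lower barrier, the reverse of the order found above.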